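`C[Si](C)(C)[C@H:9]1[CH:4]=[C:1](C(F)(F)F)[O:3]1>>C[Si](C)(C)/[CH:9]=[CH:4]/[C:1](C(F)(F)F)=[O:3]`

`CC(=O)O[C@@H:9]1[CH:4]=[C:1](C(F)(F)F)[O:3]1>>CC(=O)O/[CH:9]=[CH:4]/[C:1](C(F)(F)F)=[O:3]`

Taken from left to right as drawn, the one reaction is a four-electron ring opening of a 2H-oxete and so is the other.

The two left-hand structures differ in one group: the trimethylsilyl member bears a trimethylsilyl group on C9, and the acetoxy member bears an acetoxy group there. In the trimethylsilyl member silicon is the atom bonded to C9; in the acetoxy member it is the single-bonded oxygen of the acetoxy group. The left-hand side of each reaction is a four-membered ring of one oxygen and three carbons, with a trifluoromethyl group on one ring carbon. In that ring O3 is bonded to C1 and C9, C1 carries the double bond to C4, and C4 and C9 are joined by a single bond. The right-hand side of each reaction is an open chain, a trifluoromethyl ketone with a carbon-carbon double bond next to its carbonyl group. The ring bond O3-C9 is lost. O3-C1 rises to a double bond, the carbonyl bond of the ketone. C4-C9 rises to a double bond. C1-C4 drops to a single bond. The changed group stands directly on C9 on both sides, and C9 is an atom of both O3-C9 and C4-C9.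

Neither the kind of energy nor the level changes: each number is an electronic reaction energy at B3LYP-D3(BJ)/def2-SVP; the same structures, those optimised in the gas phase, are used in both media; both reaction energies are defined alike: the difference between the reactant and the product, each at its lowest located minimum, with the left-hand side subtracted; two reaction energies within 1.0 kcal/mol of each other are too close to call; otherwise the more negative one is named as the lower.

Taken in the gas phase, the reaction energy is -27.7 kcal/mol in the trimethylsilyl member's case and -30.3 kcal/mol in the acetoxy member's; the difference comes to 2.6 kcal/mol, and the lower value belongs to the acetoxy member.

For the reaction energy in a conductor-like polarizable continuum model of toluene the calculation returns -28.0 kcal/mol for the trimethylsilyl member and -30.8 kcal/mol for the acetoxy member; the difference comes to 2.8 kcal/mol, and the lower value belongs to the acetoxy member.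

Subtracting the trimethylsilyl member's reaction energy from the acetoxy member's gives the energy of a formal exchange: the acetoxy member's reaction forwards, the trimethylsilyl member's backwards.

The step from the gas phase to the conductor-like model of toluene changes the reaction energy of the trimethylsilyl member by -0.3 kcal/mol and that of the acetoxy member by -0.5 kcal/mol; the difference was -2.6 kcal/mol and becomes -2.8 kcal/mol: a change of 0.2 kcal/mol.

Within the class (368 counted pairs from 264 reactions), the median shift of a reaction energy is 0.5 kcal/mol in size, the median change of a difference 0.3 kcal/mol; eight in ten differences change by 0.6 kcal/mol or less; for the 303 pairs that can be ranked in the gas phase, the ranking in the conductor-like model of toluene is the same in 295, reversed in none and too close to call in 8; this pair is part of that count.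

If a further pair from the class is to be judged, take the difference as it stands in the gas phase and use that value in the conductor-like model of toluene: eight pairs out of ten stay within 0.6 kcal/mol; in 295 of the 303 ranked pairs the lower member stays the same; one reaction energy alone shifts by 0.5 kcal/mol in the median, more than the 0.3 kcal/mol of a difference but short of double; the 0.6 kcal/mol reflects how the differences scatter, not how accurate the continuum model is.

Held against that rule, this pair's difference changes by 0.2 kcal/mol, within the rule's 0.6 kcal/mol; the ranking is the same both times: the acetoxy member lies lower in the gas phase and in the conductor-like model of toluene.

How often such an estimate holds was counted on some computed cases of the class; for further cases it may hold less often.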